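Student: In `C[CH:7](N)[C:2]#[C:5][NH2:3]>>C/[C:7](N)=[CH:2]/[C-:5]=[NH2+:3]`, how does H7 get from C7 to C2, and how high is the hill it has to cross?

Start with what the drawing shows. The reactant `C[CH:7](N)[C:2]#[C:5][NH2:3]` has a saturated carbon, C7, which carries a methyl group, an amino group, the hydrogen H7 and the alkyne carbon C2. C2 is triply bonded to C5, and C5 carries the second amino group through N3. In the product `C/[C:7](N)=[CH:2]/[C-:5]=[NH2+:3]` the hydrogen sits on C2. The bond C7-H7 breaks and the bond C2-H7 forms. The bond C7-C2 rises to a double bond, the bond C2-C5 drops to a single bond, and the bond N3-C5 rises to a double bond, with a formal negative charge on C5 and a formal positive charge on N3. The heavy atoms keep their neighbours. C7, C2 and H7 make a ring of three atoms while the hydrogen is on its way, and N3-C5 lies outside that ring.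

A forecaster who saw only these structures worked as follows. The forecaster reasoned that a hydrogen moving between neighbouring carbons would have to pass through a bridged arrangement, bound in part to both carbons. It reasoned that the pi electrons would have to reorganise in the same motion, so the crossing should be costly. The forecaster thought that the two amino groups would ease the shift somewhat, but that the price of the bridge would remain. The forecaster argued that a hydrogen sliding to the next carbon should give up the old bond and take up the new one together. The forecaster judged reactant and product to be of like stability, so the transition state was expected to be central. With one hydrogen moving, the path was expected to run in one stage.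

Now walk along the computed path. Two conventions are needed. For energies, barriers are counted from the minimum at the reactant end of the path; unless something else is named they are given in electronic energy, in the gas phase, at B3LYP-D3(BJ)/def2-SVP. For the bonds, charges are IAO charges and bond orders are Wiberg bond orders in the IAO basis.

Look at where H7 stands near the reactant end of the stretch: 6% into the stretch of the path in which the bonds change, the electronic energy at B3LYP-D3(BJ)/def2-SVP in the gas phase stands at 25.2 kcal/mol above the minimum at the reactant end of the path; C2-H7 is 1.82 Å long (bond order 0.04), C7-H7 is 1.14 Å long (0.83).

The next thing to ask about is the top of the hill. The calculation gives a barrier of 47.5 kcal/mol in electronic energy above the minimum at the reactant end of the path at B3LYP-D3(BJ)/def2-SVP in the gas phase. Beside it stands a barrier of 51.2 kcal/mol in electronic energy above the minimum at the reactant end of the path at ωB97M-V/def2-TZVP//B3LYP-D3(BJ)/def2-SVP in the gas phase. On the height, the blind forecast of 57.0 kcal/mol for the barrier in electronic energy above the minimum at the reactant end of the path at B3LYP-D3(BJ)/def2-SVP in the gas phase lies 9.5 kcal/mol over the calculated value.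

Where on the stretch does that top lie? The blind forecast that the transition state would be central holds: judged by how far the bond changes have come, the transition state is central.

And the two bonds to hydrogen, set against each other? C7-H7 reaches half of its change at 47% of the stretch of the path in which the bonds change, and C2-H7 reaches half of its change at 54% of that stretch. As to their sequence, the blind forecast that the two bonds would change together along the path has the numbers leaning against it: they put C7-H7 ahead, though not by enough on every measure for a firm call.

Concerning the form of the path as a whole, the forecast that the path would run in one stage holds: along the path the bonds change in one stage.

Last, look at H7 again close to the product end, now with its eye on C2: 96% into the stretch of the path in which the bonds change, the electronic energy at B3LYP-D3(BJ)/def2-SVP in the gas phase stands at 22.1 kcal/mol above the minimum at the reactant end of the path; C2-H7 is 1.13 Å long (bond order 0.86), C7-H7 is 1.91 Å long (0.04).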